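`Br[C:4]([CH:6]=[CH2:3])=[CH2:1].FC(F)(F)c1cccc(C[CH:7]=[O:9])c1`

Notes for later, on this pair. Constant in both reactions: the diene `[CH2:3]=[CH:6][C:4](=[CH2:1])Br`, with bromine on C4, and an aldehyde carbonyl, C7-O9, as its partner. Drawn for one member, the whole step is `Br[C:4]([CH:6]=[CH2:3])=[CH2:1].FC(F)(F)c1cccc(C[CH:7]=[O:9])c1>>FC(F)(F)c1cccc(C[C@@H:7]2[CH2:3][CH:6]=[C:4](Br)[CH2:1][O:9]2)c1`, and the other member carries the same labels: `Br[C:4]([CH:6]=[CH2:3])=[CH2:1].c1ccc(CC[CH:7]=[O:9])cc1>>Br[C:4]1=[CH:6][CH2:3][C@H:7](CCc2ccccc2)[O:9][CH2:1]1`. Two bonds form, C3-C7 and C1-O9, and the atoms C1, C4, C6, C3, C7 and O9 close a six-membered ring holding one oxygen. Around that ring, C3-C6 drops to a single bond, C6-C4 rises to a double bond, C4-C1 drops to a single bond and C7-O9 drops to a single bond.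

The change sits outside that ring. C7 carries a methylene in both aldehydes, `[O:9]=[CH:7]Cc1cccc(C(F)(F)F)c1` and `[O:9]=[CH:7]CCc1ccccc1`, and the varied group hangs on that methylene: 3-(trifluoromethyl)phenyl in one, benzyl in the other. The group itself stands one carbon away from C7, on an atom that neither gains nor loses a bond.

Open questions. Does a change out there reach the barrier? Does it reach C3-C7, the new bond at the carbon nearest to it? Does it reach C1-O9, at the other end of the forming ring? And where does each step end?

Here the level is ωB97M-V/def2-TZVP//B3LYP-D3(BJ)/def2-SVP in the gas phase, energies are told in electronic energy and a barrier is measured from the separated molecules, save where something else is named. On the barrier itself, going from the benzyl member to the 3-(trifluoromethyl)phenyl member lowers the barrier in electronic energy above the separated molecules at ωB97M-V/def2-TZVP//B3LYP-D3(BJ)/def2-SVP in the gas phase by 2.2 kcal/mol, from 27.5 kcal/mol to 25.3 kcal/mol.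

Now the saddle points, one member at a time. In the benzyl member the reacting atoms form a ring of six atoms, exo, and in the 3-(trifluoromethyl)phenyl member they form a ring of six atoms, exo. The charges are IAO charges and the bond orders are of Wiberg's kind, in the IAO basis, at B3LYP-D3(BJ)/def2-SVP. The bond to look at next is C3-C7, the one beside the varied group: how long is it in each member, and what charge sits on C3 and C7? Then C1-O9, asked the same way for C1 and O9. Across both bonds and their four atoms, the two members are about the same in the C3-C7 distance, the C1-O9 distance, the charge on C3, the charge on C1, the charge on C7 and the charge on O9, all at the transition state.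

Where on the path does the saddle point stand? In the calculation, the transition state is central in both members.

And where the step ends: the reaction energy in electronic energy between the separate, relaxed molecules of the two sides at ωB97M-V/def2-TZVP//B3LYP-D3(BJ)/def2-SVP in the gas phase for the benzyl member, -29.7 kcal/mol, and that for the 3-(trifluoromethyl)phenyl member, -30.1 kcal/mol, are about the same.

A final look at the barrier, from the geometry calculation: the barrier in electronic energy above the separated molecules at B3LYP-D3(BJ)/def2-SVP in the gas phase for the 3-(trifluoromethyl)phenyl member, 19.3 kcal/mol, is lower than that for the benzyl member, 21.8 kcal/mol.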